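`C/[N:4]=[N+:9](\[O-:1])[C@@H:2](C)N`

I start with the ring. Three atoms carry the whole event: O1, N9 and C2. In the reactant `C/[N:4]=[N+:9](\[O-:1])[C@@H:2](C)N` two of the three edges are already bonds. O1 is bonded to N9, and N9 is bonded to C2. The third edge, between C2 and O1, is open. At the transition state these reacting atoms form a ring of three atoms.

Now the groups. N9 bears the formal positive charge and O1 the formal negative charge. N9 is also double-bonded to N4, and N4 carries a methyl group. C2 carries a methyl group, an amino group and one hydrogen.

Then the product, `C/[N:4]=[N:9]\[O:1][CH:2](C)N`. Here C2 is attached to O1, and the formal charges are gone. I write down what must happen. C2-O1 forms. C2-N9 breaks. The carbon moves from the nitrogen to the neighbouring oxygen, and O1 stays attached to N9 throughout.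

My questions are these. Do the two bonds at C2 change together or one after the other? Where on the path does the transition state lie? How high is the climb?

I need conventions before I go on. For bonding, the bond orders are of Wiberg's kind, in the IAO basis. For energies, the level is B3LYP-D3(BJ)/def2-SVP in the gas phase and the energies are given in electronic energy, unless something else is named; a barrier is counted from the minimum at the reactant end of the path.

I walk the path from the reactant end. I stop in the middle of the stretch and look at C2. How much does it still hold of N9, and what does it have of O1? In the calculation, 50% into the stretch of the path in which the bonds change, the electronic energy at B3LYP-D3(BJ)/def2-SVP in the gas phase stands at 44.9 kcal/mol above the minimum at the reactant end of the path; C2-O1 is 2.54 Å long (bond order 0.05), C2-N9 is 2.35 Å long (0.28).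

That is one snapshot. Before I move on I want to place the saddle point on the same scale. The computed path says that the transition state comes at 61% of the stretch of the path in which the bonds change.

I commit to that position and walk past it. On the product side I look at the same two contacts of C2 again. I also keep an eye on the energy there. At this next stop, 75% into the stretch of the path in which the bonds change, the electronic energy at B3LYP-D3(BJ)/def2-SVP in the gas phase stands at 39.8 kcal/mol above the minimum at the reactant end of the path; C2-O1 is 2.12 Å long (bond order 0.37), C2-N9 is 2.38 Å long (0.02).

The reader can set the two stops side by side.

Now the height of the climb. The top of the path corresponds to a 50.4 kcal/mol barrier in electronic energy above the minimum at the reactant end of the path at B3LYP-D3(BJ)/def2-SVP in the gas phase. A second energy on the same geometries yields a 48.1 kcal/mol barrier in electronic energy above the minimum at the reactant end of the path at ωB97M-V/def2-TZVP//B3LYP-D3(BJ)/def2-SVP in the gas phase.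

One question is left, the sequence of the two bonds at C2. Is there an order between them? On that point, along the path C2-O1 lags behind C2-N9.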